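`C/[N+:8]([CH2-:5])=[CH:9]\[C:7](C)=O.CS[C:2]#[CH:1]`

One molecule stays constant through this series, and the groups around its reacting atoms can be read from the drawing. The ylide `[CH2-:5]/[N+:8](C)=[CH:9]/[C:7](C)=O` bears a carbonyl group on C9, with a methyl group on the carbonyl carbon C7, and a second methyl group on N8, while C5 is a bare methylene end. As drawn, N8 carries the formal plus charge and C5 the formal minus charge. The other partner is always a terminal alkyne: C1 carries only hydrogen, and C2 carries the group that varies. For the methylthio member the step is drawn as `C/[N+:8]([CH2-:5])=[CH:9]\[C:7](C)=O.CS[C:2]#[CH:1]>>CS[C:2]1=[CH:1][CH2:5][N:8](C)[C@@H:9]1[C:7](C)=O`. Two bonds form, C9-C2 and C5-C1. C2-C1, a triple bond in the alkyne, is drawn double in the product, N8-C9 drops from a double to a single bond, and the formal charges are gone there. That product, `CSC1=CCN(C)[C@@H]1C(C)=O`, is a five-membered ring with one nitrogen atom.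

The five alkynes are `[CH:1]#[C:2]SC`, `[CH:1]#[C:2]c1ccccn1`, `[CH:1]#[C:2]CC`, `[CH:1]#[C:2]Br` and `[CH:1]#[C:2]C(F)(F)F`, belonging in that order to the methylthio, 2-pyridyl, ethyl, bromo and trifluoromethyl members. In each, the varied group stands directly on C2, the carbon that bonds to C9, and C9 is the ylide carbon with the carbonyl group. The members can be grouped by the atom attached to C2. Three of them attach carbon: the ethyl member through a methylene carbon, the trifluoromethyl member through a carbon bearing three fluorine atoms, and the 2-pyridyl member through a ring carbon that is itself bonded to the ring nitrogen. The methylthio member attaches sulfur, which carries a methyl group, and the bromo member attaches a single bromine atom.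

The forecaster reasoned that the ylide would be the electron-rich partner and that the barrier would depend mainly on how far the group on C2 would lower the empty orbital of the alkyne. It reasoned that the trifluoromethyl group would pull that orbital down most sharply and should give the lowest barrier. The 2-pyridyl group was expected next, because its conjugated ring should spread developing charge and also lower the orbital. The bromo group was expected in the middle, because it would withdraw inductively and also donate weakly. The forecaster thought that the lone pair of the methylthio group would raise the empty orbital and push the barrier up. The ethyl group was expected to have the highest barrier, because it would have no means of lowering the orbital or stabilizing charge.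

For the numbers that answer this, barriers are counted from the separated molecules; unless something else is named they are given in electronic energy, in the gas phase, at ωB97M-V/def2-TZVP//B3LYP-D3(BJ)/def2-SVP. The blind forecast that the barriers would rise in the order the trifluoromethyl member, the 2-pyridyl member, the bromo member, the methylthio member and the ethyl member does not hold: in rising order of the barrier in electronic energy above the separated molecules at ωB97M-V/def2-TZVP//B3LYP-D3(BJ)/def2-SVP in the gas phase: the trifluoromethyl member, -0.8 kcal/mol; the 2-pyridyl member, 0.6 kcal/mol; the methylthio member, 1.7 kcal/mol; the bromo member, 4.0 kcal/mol; the ethyl member, 5.4 kcal/mol. Across the five members the calculation gives a range of 6.2 kcal/mol between the lowest and the highest value of the barrier in electronic energy above the separated molecules at ωB97M-V/def2-TZVP//B3LYP-D3(BJ)/def2-SVP in the gas phase in the series.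

Now the reaction energies. In rising order of the reaction energy in electronic energy between the separate, relaxed molecules of the two sides at ωB97M-V/def2-TZVP//B3LYP-D3(BJ)/def2-SVP in the gas phase: the trifluoromethyl member, -81.9 kcal/mol, and the bromo member, -81.7 kcal/mol, about the same; the 2-pyridyl member, -79.1 kcal/mol; the methylthio member, -76.9 kcal/mol; the ethyl member, -75.4 kcal/mol. Does the reaction energy go along with the barrier here?

Among the five members, in seven of the nine pairs that differ in both, the lower barrier in electronic energy above the separated molecules at ωB97M-V/def2-TZVP//B3LYP-D3(BJ)/def2-SVP in the gas phase goes with the lower reaction energy between the separate, relaxed molecules of the two sides, in the other two with the higher; in one further pair the barrier differs though the reaction energy does not.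

Attention turns to the transition state itself. The charges are IAO charges and the bond orders are of Wiberg's kind, in the IAO basis, at B3LYP-D3(BJ)/def2-SVP. The transition state is early in all five members. Along the bond to C2, in rising order of the length of C9-C2 at the transition state: the ethyl member, 2.56 Å, and the trifluoromethyl member, 2.58 Å, and the bromo member, 2.59 Å, about the same; the methylthio member, 2.64 Å; the 2-pyridyl member, 2.71 Å. At C1, in rising order of the length of C5-C1 at the transition state: the 2-pyridyl member, 2.25 Å, and the ethyl member, 2.25 Å, and the methylthio member, 2.28 Å, about the same; the bromo member, 2.40 Å, and the trifluoromethyl member, 2.41 Å, about the same. And the C5-C1 distance at the transition state?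

Among the five members, in four of the six pairs that differ in both, the lower barrier in electronic energy above the separated molecules at ωB97M-V/def2-TZVP//B3LYP-D3(BJ)/def2-SVP in the gas phase goes with the longer C5-C1 distance at the transition state, in the other two with the shorter: the two do not go one way together; in four further pairs the barrier differs though that distance does not.

Now the charge on C2. In rising order of the charge on C2 at the transition state: the methylthio member, -0.23 e; the bromo member, -0.20 e; the trifluoromethyl member, -0.13 e; the 2-pyridyl member, -0.04 e, and the ethyl member, -0.04 e, about the same. Does the charge on C2 at the transition state go along with the barrier?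

Among the five members, in five of the nine pairs that differ in both, the lower barrier in electronic energy above the separated molecules at ωB97M-V/def2-TZVP//B3LYP-D3(BJ)/def2-SVP in the gas phase goes with the more negative charge on C2 at the transition state, in the other four with the less negative: the two do not go one way together; in one further pair the barrier differs though that charge does not.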